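Bonds to make and break in `CCOC(=O)N1CC[C:7](=[O+:1][O-:3])[CH2:4]C1>>CCOC(=O)N1CC[C:7]([O:1][OH:3])=[CH:4]C1`: H4-O3 has to form and H4-C4 has to break. The step drawn here, read from left to right, is a 1,4-shift of a hydrogen from the syn alkyl group of a carbonyl oxide to its end oxygen. The reactant is a six-membered ring of five carbons and one nitrogen, and the nitrogen carries an ethoxycarbonyl group, which makes it an ethyl carbamate as drawn. C7 stands opposite the nitrogen, with two methylene groups between them on either side. Outside the ring, C7 is double-bonded to O1, which has the formal plus charge, and O1 is bonded to O3, the end oxygen, which has the formal minus charge. C4 is a ring methylene next to C7. It bears H4 and one further hydrogen, and its other ring neighbour is a methylene bonded to the nitrogen. In the product, C4-C7 rises to a double bond and C7-O1 drops to a single bond. C7 now bears a hydroperoxy group through O1, C4 bears a single hydrogen, and the formal charges are gone. Electronic energies in the gas phase, barriers from the reactant at its lowest located minimum; both levels on geometries from B3LYP-D3(BJ)/def2-SVP. This step's barrier reads 15.8 kcal/mol at B3LYP-D3(BJ)/def2-SVP and 17.3 kcal/mol at B3LYP-D3(BJ)/def2-TZVP, a move by +1.5 kcal/mol. The median move among 63 steps of its class computed alike is +1.4 kcal/mol; eight of ten are found in the span from +0.6 kcal/mol to +1.8 kcal/mol: this step lies inside that span. Take what B3LYP-D3(BJ)/def2-SVP gives for the barrier of a next step computed alike, add the class's median, and the result estimates the B3LYP-D3(BJ)/def2-TZVP barrier within an allowance of 0.8 kcal/mol: eight of ten or more of the counted steps lay inside. By themselves this step's two barriers differ by 1.5 kcal/mol; adding the median gives 17.2 kcal/mol and leaves 0.1 kcal/mol: within the allowance. The 63 steps counted do not include this step.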